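`[CH:9]#[N+:8][CH2-:6].COC(=O)C[C:1]#[CH:3]>>COC(=O)C[C:1]1=[CH:3][CH:9]=[N:8][CH2:6]1`

`CC[C:9]#[N+:8][CH2-:6].COC(=O)C[C:1]#[CH:3]>>CC[C:9]1=[N:8][CH2:6][C:1](CC(=O)OC)=[CH:3]1`

Taken from left to right as drawn, each of the two reactions is a 1,3-dipolar cycloaddition of a nitrile ylide to an alkyne.

Same in both members: the alkyne on the left-hand side, a terminal alkyne whose C3 carries hydrogen and whose C1 carries a methylene linked to a methyl ester. Also common to both is the ylide chain C9, N8, C6, with a formal positive charge on N8, a formal negative charge on C6, and C6 as a methylene end. The right-hand side of each member is one molecule, with a five-membered ring of C1, C3, C9, N8 and C6. Two bonds form, alike in both members: C9-C3 and C6-C1. These join the two ends of the ylide chain to the two alkyne carbons. C3-C1 is a triple bond on the left and a double bond in the ring. The carbon-nitrogen triple bond of the ylide likewise appears as a double bond in the ring. As drawn, no bond is gone. The one changed group is the substituent on C9: hydrogen in the hydrogen member, an ethyl group in the ethyl member. It sits directly on an atom whose bonds change: on the left on the terminal carbon of the ylide chain, on the right on the ring carbon between N8 and C3.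

A reaction energy is, for both members, the difference between the separate, relaxed molecules of the two sides, left-hand side subtracted from right-hand side; structures are not part of the comparison: reactants and products are those optimised at B3LYP-D3(BJ)/def2-SVP for both levels; lower means further towards the negative; at 1.0 kcal/mol or less apart, two reaction energies are too close to call; gas phase and electronic energy are common to the four reaction energies.

The reaction energies at M06-2X/def2-TZVP are -92.7 kcal/mol (the hydrogen member) and -93.1 kcal/mol (the ethyl member), 0.4 kcal/mol from each other: no lower member is named.

At ωB97M-V/def2-TZVP the reaction energy of the hydrogen member is -97.1 kcal/mol and that of the ethyl member -98.2 kcal/mol: the ethyl member is lower in reaction energy by 1.1 kcal/mol.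

The difference, the ethyl member's reaction energy less the hydrogen member's, is itself a reaction energy: that of a formal exchange, the ethyl member's reaction run forwards and the hydrogen member's run backwards.

The step from M06-2X/def2-TZVP to ωB97M-V/def2-TZVP changes the reaction energy of the hydrogen member by -4.4 kcal/mol and that of the ethyl member by -5.1 kcal/mol; the difference reads -0.4 kcal/mol at M06-2X/def2-TZVP and -1.1 kcal/mol at ωB97M-V/def2-TZVP and so changes by 0.7 kcal/mol.

For this class the count runs over 330 pairs, which draw on 305 reactions: the median shift of a reaction energy is 4.7 kcal/mol in size, the median change of a difference 0.2 kcal/mol; eight in ten differences change by 0.5 kcal/mol or less; of 187 pairs with a lower member at M06-2X/def2-TZVP, that member is still the lower at ωB97M-V/def2-TZVP in 174, the other one in none, and the call is too close in 13; this pair is one of the pairs counted for the class.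

If a further pair from the class is to be judged, take the difference at ωB97M-V/def2-TZVP to be its value at M06-2X/def2-TZVP: within 0.5 kcal/mol of that value eight times out of ten; the ranking is kept in 174 of 187 ranked pairs; single reaction energies are shifted at least twice as much, 4.7 kcal/mol against 0.2 kcal/mol in the median; whether either level is right in itself, these counts do not say.

The rule, applied to this pair, misses by 0.7 kcal/mol, outside the 0.5 kcal/mol allowed; and a ranking is possible at ωB97M-V/def2-TZVP (the ethyl member lower) but not at M06-2X/def2-TZVP.

How often such an estimate holds was counted on some computed cases of the class; for further cases it may hold less often.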